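In `C[C:4]#[N+:10][C-:5](C#N)[CH:9]=[C:1](C)[CH3:3]>>C/[CH:4]=[N:10]/[C:5](C#N)=[CH:9]\[C:1](C)=[CH2:3]` the bond to make is H3-C4 and the bond to break is H3-C3. The step drawn here, read from left to right, is a [1,6] shift of hydrogen from a methyl group, cis to the dipole on the far carbon of the vinyl group, to the nitrile carbon of a C-vinyl nitrile ylide, giving a 2-azatriene.

The reactant is neutral overall, drawn with a formal plus charge on N10 and a formal minus charge on C5. Start at the receiving end: C4 carries a methyl group and a triple bond to N10, and has no hydrogen of its own. C5 is bonded to N10 and to C9, and it carries a cyano group. C9 bears one hydrogen and a double bond to C1. C1 carries two methyl groups, and one of them is C3, the carbon that gives up H3.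

Now the change itself: H3 passes from C3 to C4. C3-C1 rises to a double bond, leaving C3 as a methylene end. C1-C9 drops to a single bond, and C9-C5 rises to a double bond. N10-C4 goes from triple as drawn to double. The product is an open chain with no formal charges. Its N10 is a neutral nitrogen with a double bond to C4 and a single bond to C5, and its C4 bears the former H3 and the methyl group.

The structures are the gas-phase ones throughout, and a solvent model is laid on them in single-point calculations; the level is B3LYP-D3(BJ)/def2-SVP throughout, and the kind of energy is electronic; each barrier stands above the reactant at its lowest located minimum. From a conductor-like polarizable continuum model of acetonitrile to the SMD (solvation model based on density) continuum model of acetonitrile this step's barrier goes from 12.3 kcal/mol to 12.6 kcal/mol, a shift of +0.3 kcal/mol with the change of model. Among the steps counted for the class, 166 in all, the barrier shifts by a median of +0.6 kcal/mol, in eight of ten steps by +0.5 kcal/mol to +0.8 kcal/mol; this step belongs to those counted and lies below that span. Where a further step of this class comes in, the class's rule gives that step's barrier in the SMD model of acetonitrile as the one in the conductor-like model of acetonitrile plus 0.6 kcal/mol; the margin on that is 0.2 kcal/mol, the span's greatest distance from the median; what the margin covers is the shift's spread among the counted steps, not a model's error. This step's barrier by the rule is 12.3 kcal/mol plus 0.6 kcal/mol, which is 12.9 kcal/mol, beside 12.6 kcal/mol computed in the SMD model of acetonitrile; the gap, 0.3 kcal/mol, lies outside the margin; the barrier in the conductor-like model of acetonitrile, left as it is, lies just as far from the value computed in the SMD model of acetonitrile, 0.3 kcal/mol.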